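`[H]/N=[C:7](/C)[C:2](=O)/[CH:8]=[C:1](/C)O`

We begin with the ring in which the bonds change, the four reacting atoms C1, C8, C2 and C7 at the saddle point, and we put the step on the board: `[H]/N=[C:7](/C)[C:2](=O)/[CH:8]=[C:1](/C)O>>[H]/N=[C:7](/C)[C:1](C)(O)[CH:8]=[C:2]=O`. Let us read it slowly. On the left, C7 carries the imine nitrogen and a methyl group, and it is bonded to the carbonyl carbon C2. C8 joins C2 to C1, and C1 bears a methyl group and a hydroxyl group. On the right, C7 is bonded to C1. So C1-C7 forms and C2-C7 breaks. C2-C8 rises to a double bond and C1-C8 drops to a single bond, which leaves C2 doubly bonded to both C8 and its oxygen.

The saddle point and the minima on both sides are optimised at B3LYP-D3(BJ)/def2-SVP, and each other level we look at is a single point on those geometries. What barrier does each level give for this one saddle point? What reaction energy does each give? And which way, and by how much, does each barrier stand off from the one at the geometry's own level?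

Before any energy goes on the board, we fix our convention: unless something else is named, an energy here is an electronic energy at B3LYP-D3(BJ)/def2-SVP in the gas phase, and a barrier is counted from the minimum at the reactant end of the path. We open the column of barriers with a barrier in electronic energy above the minimum at the reactant end of the path at B3LYP-D3(BJ)/def2-SVP in the gas phase that comes to 69.9 kcal/mol. Now we keep the basis set and take the dispersion term away. That entry is a barrier in electronic energy above the minimum at the reactant end of the path at B3LYP/def2-SVP//B3LYP-D3(BJ)/def2-SVP in the gas phase that comes to 71.9 kcal/mol. Then we change both the functional and the basis set. The same stationary points now carry a barrier in electronic energy above the minimum at the reactant end of the path at M06-2X/def2-TZVP//B3LYP-D3(BJ)/def2-SVP in the gas phase that comes to 74.2 kcal/mol.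

Now we turn to the far end of the path, where C2 is doubly bonded to C8. The column of reaction energies opens with a reaction energy in electronic energy between the minima at the two ends of the path at B3LYP-D3(BJ)/def2-SVP in the gas phase that comes to 12.5 kcal/mol. Beside it we write a reaction energy in electronic energy between the minima at the two ends of the path at B3LYP/def2-SVP//B3LYP-D3(BJ)/def2-SVP in the gas phase that comes to 14.0 kcal/mol. The last entry in this column is a reaction energy in electronic energy between the minima at the two ends of the path at M06-2X/def2-TZVP//B3LYP-D3(BJ)/def2-SVP in the gas phase that comes to 9.1 kcal/mol.

We go back to the barriers and take the differences against the geometry's own level, in the same order. At B3LYP-D3(BJ)/def2-SVP, in electronic energy, the D3(BJ) dispersion term lowers the barrier, counted from the minimum at the reactant end of the path, by 2.0 kcal/mol. Set against B3LYP-D3(BJ)/def2-SVP, M06-2X/def2-TZVP//B3LYP-D3(BJ)/def2-SVP raises the barrier, counted from the minimum at the reactant end of the path, by 4.3 kcal/mol, both in electronic energy in the gas phase.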